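How high is the barrier of this step, and what do the changing bonds measure at its transition state: `[CH2:6]([CH:1]=[CH2:5])[O:9]/[C:8](c1cc2c(c(c1)C(C)(C)C)OCC2)=[CH:2]/C(O)(C)C>>CC(C)(O)[C@@H:2]([CH2:5][CH:1]=[CH2:6])[C:8](=[O:9])c1cc(c2c(CCO2)c1)C(C)(C)C`?

Someone who sees only these structures would think first of a concerted shift, with the enol ether turning into an aryl ketone. As drawn, the step is the Claisen rearrangement of an allyl enol ether.

Let us read the drawing patiently, atom by atom. In the reactant, O9 is bonded to C8 and C6, and C6 is joined through C1 to C5. C8 is double-bonded to C2. C8 carries the aryl ring, and C2 carries the tertiary carbinol group. Between the two drawings, C6-O9 breaks and C5-C2 forms. C8-C2 becomes single, and O9-C8 becomes a double bond. C1-C6 rises to a double bond, and C5-C1 becomes a single bond.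

What about the barrier? The forecaster reasoned from the unsubstituted parent ether. It reasoned that the aryl ring on C8 should stabilise the developing carbonyl and lower the barrier. The forecaster expected the carbinol group on C2 to work against this, since the new bond would form at that carbon. The forecaster concluded that the barrier should lie slightly below that of the parent.

And the lengths? The forecaster reasoned that the strong carbonyl should make the step clearly exothermic and the transition state early and dissociative. It expected C6-O9 to be stretched a little beyond the parent's value because of the aryl ring. It expected C5-C2 to stay long, given the carbinol group on C2 and that early, dissociative character.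

Now for the calculation. OrbMol v2 (a neural network potential) gave both energies and geometries. Barriers start from the minimum on the reactant side, as gas-phase electronic energy. For this step, the calculation yields a 28.2 kcal/mol barrier, and the blind guess of 27.0 kcal/mol for the barrier turned out 1.2 kcal/mol too low. The barrier belongs to one initial conformer.

Turn now to the bonds. Wiberg bond orders were taken from GFN2-xTB. The saddle point carries a bond order of 1.42 for C8-C2 at the saddle point and a bond order of 1.33 for O9-C8. In the allyl part, the same structure has a bond order of 1.37 for C1-C6 and a bond order of 1.53 for C5-C1. The bond that breaks and the bond that forms have a bond order of 0.48 for C6-O9 and a bond order of 0.36 for C5-C2.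

Lengths come last. For the carbon-oxygen bond that breaks, the geometries show C6-O9 measuring 1.43 Å at the reactant end. Next comes C6-O9 measuring 1.86 Å at the saddle point. The guess of 2.00 Å for C6-O9 ended up 0.14 Å too long. For the carbon-carbon bond that forms, the optimised structures show a C5-C2 length of 1.54 Å at the end of the path. At the transition state, this bond shows a C5-C2 length of 2.19 Å in the transition structure; the guess of 2.35 Å for C5-C2 lay 0.16 Å too long. The potential was built to copy ωB97M-V with def2-TZVPD. To match DFT on like steps, the energy of the saddle point was lowered by three tenths of a kcal/mol.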